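`c1coc([CH2:6][OH:1])n1.C[C:7](C(F)(F)F)=[O:4]>>c1coc([CH:6]=[O:1])n1.C[C@H:7](C(F)(F)F)[OH:4]`

`C1CC1[CH2:6][OH:1].C[C:7](C(F)(F)F)=[O:4]>>C1CC1[CH:6]=[O:1].C[C@H:7](C(F)(F)F)[OH:4]`

Read from left to right, both reactions drawn here are of one class: each is an uncatalysed transfer of two hydrogens from an alcohol to a carbonyl group.

The single change between the two structures is the group on C6: an oxazol-2-yl ring in the oxazol-2-yl member, a cyclopropyl ring in the cyclopropyl member. The oxazol-2-yl ring has five atoms, among them one oxygen and one nitrogen, and is joined to C6 through the ring carbon that stands between those two atoms. The cyclopropyl ring consists of three carbon atoms. In each member C6 is a methylene carbon bearing the hydroxyl oxygen O1, and each alcohol, `[OH:1][CH2:6]c1ncco1` and `[OH:1][CH2:6]C1CC1`, is primary. The partner in both members is the ketone `C[C:7](=[O:4])C(F)(F)F`, whose carbonyl carbon C7 bears a methyl group and a trifluoromethyl group and is double-bonded to O4. H6 passes from C6 to C7: H6-C6 breaks and H6-C7 forms. H1 passes from O1 to O4: O1-H1 breaks and H1-O4 forms. C6-O1 rises to a double bond, and C7-O4 drops to a single bond. The changed group stands directly on C6, one of the reacting atoms. The products are the aldehyde `O=Cc1ncco1` in the oxazol-2-yl member and the aldehyde `O=CC1CC1` in the cyclopropyl member, and in both the secondary alcohol `C[C@@H](O)C(F)(F)F`.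

A gap is called only where it is larger than 1.0 kcal/mol; the geometries come from B3LYP-D3(BJ)/def2-SVP for both kinds of energy, the harmonic frequencies from the same level; every barrier below is computed at B3LYP-D3(BJ)/def2-SVP in the gas phase; either member's barrier starts from the separated molecules; a free energy here means 298.15 K and an ideal gas at 1 atm for every molecule; two freely moving molecules have become one body at the saddle point, which trades translation and rotation for vibration, and the free energy counts this trade where the electronic energy does not.

The oxazol-2-yl member comes to a barrier of 19.6 kcal/mol in electronic energy, the cyclopropyl member to one of 15.7 kcal/mol: the cyclopropyl member has the lower barrier, by 3.9 kcal/mol.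

In free energy the calculation gives 30.8 kcal/mol for the oxazol-2-yl member and 26.1 kcal/mol for the cyclopropyl member; between the two lies a gap of 4.7 kcal/mol, the cyclopropyl member being the lower.

The oxazol-2-yl member's barrier moves by +11.2 kcal/mol from electronic energy to free energy, the cyclopropyl member's by +10.4 kcal/mol; taken as the cyclopropyl member's barrier less the oxazol-2-yl member's, the gap is -3.9 kcal/mol in electronic energy and -4.7 kcal/mol in free energy, a move of 0.8 kcal/mol.

Taking the counted pairs of the class together, 251 pairs of 227 reactions, 9.8 kcal/mol is the median size of a barrier's move and 0.5 kcal/mol that of a gap's; eight of ten gaps move by 0.9 kcal/mol or less; 135 of the pairs have a gap that is called in electronic energy: in free energy the order is kept in 109 of these, turned round in none and too close to call in 26; this pair is among those counted.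

With a further pair of the class in view, the estimate of the gap in free energy is the gap in electronic energy, to within 0.9 kcal/mol in eight cases of ten; against a gap's 0.5 kcal/mol, a barrier's own median move is 9.8 kcal/mol: twice as much or more; these numbers are on the change of the kind of energy alone, not on how true the harmonic treatment is.

The gap of this pair moves by 0.8 kcal/mol, which lies within the 0.9 kcal/mol that covers eight cases of ten; the order of the two holds, with the cyclopropyl member the lower in electronic energy as in free energy.

How often such an estimate holds was counted on some computed cases of the class; for further cases it may hold less often.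

Outside that comparison, on the same geometries, the more reliable ωB97M-V/def2-TZVP gives electronic barriers of 30.7 kcal/mol for the oxazol-2-yl member and 25.5 kcal/mol for the cyclopropyl member.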